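Start with what sits where in `Br[C:5]#[N+:6][O-:7].O=C[C:8](Cl)=[CH2:2]>>O=C[C@@:8]1(Cl)[O:7][N:6]=[C:5](Br)[CH2:2]1`. C5 carries bromine and is joined to N6, which bears the formal positive charge; O7 at the other end of that unit bears the formal negative charge. C2 is a plain methylene end. C8 carries chlorine and the aldehyde group. To fix the names: partner A is `[O-:7][N+:6]#[C:5]Br`, which bears C5, N6 and O7, and partner B is `[CH2:2]=[C:8](Cl)C=O`, which bears C2 and C8.

What has to happen: C5-C2 forms and O7-C8 forms, so a five-membered ring with the atoms of both molecules results. In the drawing, C5-N6 drops to a double bond and C2-C8 drops to a single bond. The reacting atoms form a ring of five at the saddle point, and the aldehyde carbonyl group is s-cis to the reacting C2-C8 double bond.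

Now the blind forecast, made from the structures alone. The forecaster mistook the carbon end of the three-atom unit for its more nucleophilic site, which in a nitrile oxide is the oxygen. It reasoned that C2 should be the more electrophilic and more open end of the alkene, so the carbon-carbon contact was expected to be the shorter one and further along in bond order. The forecaster thought that O7 would be the weaker nucleophile, on the same mistaken premise, and also that C8 would be harder to reach because chlorine and the aldehyde group sit on it. For the barrier, the forecaster argued that the aldehyde should make the alkene reactive toward this kind of partner, that bromine on C5 should not get in the way, and that leaving the complex of the two molecules should add some cost.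

On to the calculated saddle point, which has lengths of 2.18 Å for C5-C2 and 2.55 Å for O7-C8 at the transition state. For the carbon-carbon distance, the forecast of 2.15 Å for C5-C2 came out 0.03 Å too short, which counts as a hit. The oxygen side next: the forecast of 2.45 Å for O7-C8 came out 0.10 Å too short, which counts as a hit. For reference, the finished ring has C5-C2 at 1.50 Å at the product end of the path and O7-C8 at 1.41 Å.

How far has each bond come? A note on definitions: charges are IAO charges and bond orders are Wiberg bond orders in the IAO basis, at B3LYP-D3(BJ)/def2-SVP. By that measure C5-C2 stands at 29% of its change in bond order at the transition state, while O7-C8 stands at 13% of its change in bond order. The blind forecast that C5-C2 would be further along than O7-C8 at the transition state holds: C5-C2 is further along than O7-C8 at the transition state. Following the path itself, along the path C5-C2 changes before O7-C8, and the path has a single stage. As for where the saddle point lies, the transition state is early.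

Which partner pays for getting into shape? In the calculation, the electronic distortion energy of partner A at B3LYP-D3(BJ)/def2-SVP in the gas phase, 11.6 kcal/mol, is larger than that of partner B, 2.9 kcal/mol.

Energies at the end. Convention for these notes: unless something else is named, an energy here is an electronic energy at ωB97M-V/def2-TZVP on geometries from B3LYP-D3(BJ)/def2-SVP in the gas phase, and a barrier is counted from the complex of the two partners. The climb comes out as a barrier of 12.8 kcal/mol in electronic energy above the complex of the two partners at ωB97M-V/def2-TZVP//B3LYP-D3(BJ)/def2-SVP in the gas phase. The step ends with a reaction energy of -52.6 kcal/mol in electronic energy between the minima at the two ends of the path at ωB97M-V/def2-TZVP//B3LYP-D3(BJ)/def2-SVP in the gas phase. About the height, the blind forecast of 12.0 kcal/mol for the barrier in electronic energy above the complex of the two partners at ωB97M-V/def2-TZVP//B3LYP-D3(BJ)/def2-SVP in the gas phase came out 0.8 kcal/mol too low, which counts as a hit.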